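Two bonds have to be made in `CO[c:7]1o[cH:4][cH:9][cH:5]1.FC(F)[CH:1]=[O:6]>>CO[C@:7]12O[C@H:4]([CH:9]=[CH:5]1)[C@H:1](C(F)F)[O:6]2`: C4-C1 and C7-O6. Nothing has to be broken outright; the other changes in the drawing are changes of bond order. On the left stands the diene `CO[c:7]1[cH:5][cH:9][cH:4]o1`, a furan with a methoxy group on C7, and beside it the aldehyde `[O:6]=[CH:1]C(F)F`, whose carbon C1 carries the difluoromethyl group. C4 is the other ring carbon next to the ring oxygen. The aldehyde carbon C1 has to reach C4, and the aldehyde oxygen O6 has to reach C7. C1-O6 drops to a single bond. C4-C9 and C5-C7 each drop to a single bond, and C9-C5 rises to a double bond. The product `CO[C@@:7]12[CH:5]=[CH:9][C@@H:4](O1)[C@H:1](C(F)F)[O:6]2` is a bridged bicycle in which C7 carries three oxygens: the methoxy oxygen, the old ring oxygen and O6.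

As drawn, from left to right, this step is a hetero-Diels-Alder reaction of a diene with a heterodienophile.

The calculation locates a saddle point for this step and minima on both sides, all optimised at B3LYP-D3(BJ)/def2-SVP in the gas phase. At the saddle point the reacting atoms form a ring of six atoms, and the shape is endo, with the difluoromethyl group as the reference. Two things are open for anyone planning around this step. How high is the climb to that saddle point? And what does each other level give on those same structures, for the barrier and for the reaction energy?

The setting, unless another is named: electronic energy, B3LYP-D3(BJ)/def2-SVP, the gas phase, with a barrier measured from the separated molecules. This step faces a 4.1 kcal/mol barrier above the separated molecules, in electronic energy at B3LYP-D3(BJ)/def2-SVP in the gas phase. For the two sides, the same structures give a reaction energy that comes to -8.4 kcal/mol between the separate, relaxed molecules of the two sides, in electronic energy at B3LYP-D3(BJ)/def2-SVP in the gas phase.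

The other levels are single points on those structures. Start with the dispersion term. Strip it off, keep the basis set, and the step faces a 10.7 kcal/mol barrier above the separated molecules, in electronic energy at B3LYP/def2-SVP//B3LYP-D3(BJ)/def2-SVP in the gas phase. For the two sides, this single point gives a reaction energy that comes to -2.0 kcal/mol between the separate, relaxed molecules of the two sides, in electronic energy at B3LYP/def2-SVP//B3LYP-D3(BJ)/def2-SVP in the gas phase. At B3LYP-D3(BJ)/def2-SVP, in electronic energy, the D3(BJ) dispersion term lowers the barrier, counted from the separated molecules, by 6.6 kcal/mol.

Now put the dispersion term back and change the basis set alone. The saddle point then comes out with an 8.4 kcal/mol barrier above the separated molecules, in electronic energy at B3LYP-D3(BJ)/def2-TZVP//B3LYP-D3(BJ)/def2-SVP in the gas phase. The two sides come out with a reaction energy that comes to -2.8 kcal/mol between the separate, relaxed molecules of the two sides, in electronic energy at B3LYP-D3(BJ)/def2-TZVP//B3LYP-D3(BJ)/def2-SVP in the gas phase. With B3LYP-D3(BJ)/def2-SVP as the reference, B3LYP-D3(BJ)/def2-TZVP//B3LYP-D3(BJ)/def2-SVP gives a barrier, counted from the separated molecules, that is 4.3 kcal/mol higher, in electronic energy in the gas phase.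

The remaining change is the functional, with that basis set and the dispersion term kept. This single point gives the step a 4.3 kcal/mol barrier above the separated molecules, in electronic energy at PBE0-D3(BJ)/def2-TZVP//B3LYP-D3(BJ)/def2-SVP in the gas phase. Its two sides have a reaction energy that comes to -12.0 kcal/mol between the separate, relaxed molecules of the two sides, in electronic energy at PBE0-D3(BJ)/def2-TZVP//B3LYP-D3(BJ)/def2-SVP in the gas phase. With B3LYP-D3(BJ)/def2-SVP as the reference, PBE0-D3(BJ)/def2-TZVP//B3LYP-D3(BJ)/def2-SVP moves the barrier, counted from the separated molecules, by no more than 0.2 kcal/mol, in electronic energy in the gas phase: the two values count as about the same.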